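The step as drawn, groups and all: `[H]/N=[C:6](\C=C)[CH:1](C)[N:9]=[O:5]>>[H]/N=[C:6](C=C)/[N+:9]([O-:5])=[CH:1]/C`. The steps of one class all share one pattern of changing bonds between the same elements; in this step a carbon-nitrogen bond forms, a carbon-carbon bond breaks, a carbon-nitrogen single bond becomes a double bond and a nitrogen-oxygen double bond becomes a single bond; the members are steps that start from one molecule, taken from a public data set and computed anew. In the steps of one class the same bonds change and the same ones share an atom; the members have at most 9 non-hydrogen atoms.

C1 carries one hydrogen, a methyl group and a nitroso group, whose nitrogen is N9 and whose oxygen is O5. Its neighbour C6 is the carbon of an imine: it has a double bond to a nitrogen bearing one hydrogen, and it also carries a vinyl group. The reactant is a small open chain of eight non-hydrogen atoms, and neither side of the arrow has a ring as drawn. Reactant and product are isomers, with one molecule going in and one coming out. The unit that travels is C6 with its imine and vinyl groups: C1-C6 breaks and C6-N9 forms, taking that unit from a carbon to the neighbouring nitrogen. In the same step, C1-N9 rises to a double bond and N9-O5 drops to a single bond. At the saddle point, C1, C6 and N9 form a ring of three atoms, and O5 lies outside it. The product is a nitrone: N9 has a formal positive charge, O5 has a formal negative charge, and C1 now bears its hydrogen and methyl group on a carbon-nitrogen double bond.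

Counted from the minimum at the reactant end of the path: electronic energies, gas phase, geometries from B3LYP-D3(BJ)/def2-SVP throughout. This step's barrier reads 40.5 kcal/mol at B3LYP-D3(BJ)/def2-SVP and 43.4 kcal/mol at ωB97M-V/def2-TZVP, a move by +2.9 kcal/mol. The class's own record, 33 steps computed alike: a median move of +4.0 kcal/mol, eight of ten from +2.6 kcal/mol to +5.7 kcal/mol: this step lies inside that span. Add the class's median to a barrier at B3LYP-D3(BJ)/def2-SVP: in eight of ten or more of these steps the sum lay within 1.7 kcal/mol of the barrier at ωB97M-V/def2-TZVP; on a next step of the class allow for as much. Left as it stands, this step's 40.5 kcal/mol at B3LYP-D3(BJ)/def2-SVP lies 2.9 kcal/mol from its barrier at ωB97M-V/def2-TZVP; once the median is added the distance is 1.1 kcal/mol (the sum: 44.5 kcal/mol): within the allowance. This step is one of the 33 steps counted.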